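`C[C@H:7]1N[C-:4](O)[NH+:3]=[N:6]1`

Let us start with the ring of atoms in which the bonds change. It has four heavy atoms: C7, N6, N3 and C4, and H7 closes it while crossing from C7 to C4. We draw the reactant with its labels, `C[C@H:7]1N[C-:4](O)[NH+:3]=[N:6]1`, and beside it the product, `C[C:7]1=[N:6][NH:3][CH:4](O)N1`. The whole molecule is a five-membered ring: C7 carries a methyl group and H7, C7 is joined to N6, N6 is drawn with a double bond to N3, N3 carries a hydrogen and a formal positive charge, and N3 is joined to C4. C4 carries the hydroxyl group and a formal negative charge, and an unlabelled ring nitrogen with its own hydrogen links C4 back to C7.

What must happen is plain from the two drawings. C7-H7 breaks. C4-H7 forms. In the product the formal charges are gone, N3-N6 drops to a single bond, and C7-N6 rises to a double bond. H7 leaves one ring carbon and lands on the other ring carbon, across the ring.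

That leaves us with questions. How high is the climb for such a shift of hydrogen? Where on the path does the transition state lie? How does H7 stand between its two carbons on the way up, and how on the way out?

We need our conventions on the board: the level is B3LYP-D3(BJ)/def2-SVP in the gas phase and the energies are given in electronic energy, unless something else is named; a barrier is counted from the minimum at the reactant end of the path. And for the bonds, bond orders are Wiberg bond orders in the IAO basis and charges are IAO charges.

Now we walk along the path from the reactant end and keep our eyes on H7 and its two carbon partners. On the climb, the calculation gives a point to stop at: at 27% of the stretch of the path in which the bonds change the electronic energy at B3LYP-D3(BJ)/def2-SVP in the gas phase is 24.8 kcal/mol above the minimum at the reactant end of the path, with C4-H7 at 1.89 Å (bond order 0.17), C7-H7 at 1.35 Å (0.67).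

Next we ask for the top. As for its place, the calculation finds that the transition state lies at 46% of the stretch of the path in which the bonds change. In terms of the bonds, judged by how far the bond changes have come, the transition state is central. Is there any resting place on the way? The calculation says that the path has a single stage.

How does each of the two bonds to H7 move through its own change? For the bond to the old carbon, C7-H7 reaches half of its change at 45% of the stretch of the path in which the bonds change. For the bond to the new carbon, C4-H7 reaches half of its change at 54% of that stretch.

Now the height. For this hydrogen shift the calculation gives a 30.3 kcal/mol barrier in electronic energy above the minimum at the reactant end of the path at B3LYP-D3(BJ)/def2-SVP in the gas phase. On the same geometries, the second method gives a 28.9 kcal/mol barrier in electronic energy above the minimum at the reactant end of the path at ωB97M-V/def2-TZVP//B3LYP-D3(BJ)/def2-SVP in the gas phase.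

Then we go on past the top toward the product end and look once again at where H7 stands between C7 and C4. Close to the end of the stretch, the calculation finds that at 98% of the stretch of the path in which the bonds change the electronic energy at B3LYP-D3(BJ)/def2-SVP in the gas phase is -7.1 kcal/mol above the minimum at the reactant end of the path, with C4-H7 at 1.19 Å (bond order 0.84), C7-H7 at 2.06 Å (0.03).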